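The exam question asks how high the barrier of the step below is at each of four levels of theory, when all of them use the structures optimised at a single level. The step is `CC[C:3]#[N+:1][CH2-:5].C[C:8]#[C:4]c1ccc(Br)cc1>>CC[C:3]1=[N:1][CH2:5][C:4](c2ccc(Br)cc2)=[C:8]1C`.

The answer starts with the groups on the reacting atoms. In `[CH2-:5][N+:1]#[C:3]CC`, an ethyl group sits on C3, N1 is the atom next to C3 and bears a formal positive charge, and C5 is a methylene end on N1 with a formal negative charge. In `C[C:8]#[C:4]c1ccc(Br)cc1`, C8 carries a methyl group, C4 carries a para-bromophenyl group, and C8-C4 is drawn as a triple bond. The ends of these two chains are what must join. C3-C8 forms between the ethyl-bearing carbon and the methyl-bearing carbon. C5-C4 forms between the methylene end and the aryl-bearing carbon. The product `CC[C:3]1=[N:1][CH2:5][C:4](c2ccc(Br)cc2)=[C:8]1C` holds a five-membered ring with one nitrogen atom, and the ethyl, methyl and para-bromophenyl groups all stay on it. C8-C4 is drawn double there, N1-C3 has also dropped from triple to double, and C5 now stands between N1 and C4.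

As drawn, from left to right, this step is a 1,3-dipolar cycloaddition of a nitrile ylide to an alkyne.

The saddle point and the minima on both sides were optimised at B3LYP-D3(BJ)/def2-SVP in gas phase. Every other level below is a single point on those structures. Two questions are open: how high is the barrier at the level of the geometry, and how far does the number differ at the other levels?

Energies are given in electronic energy at B3LYP-D3(BJ)/def2-SVP in the gas phase and a barrier is counted from the complex of the two partners, unless something else is named. For the level of the geometry, the calculation gives a 13.2 kcal/mol barrier at B3LYP-D3(BJ)/def2-SVP in the gas phase, in electronic energy, above the complex of the two partners. The two ends of the path are separated by a -83.6 kcal/mol reaction energy at B3LYP-D3(BJ)/def2-SVP in the gas phase, in electronic energy, between the minima at the two ends of the path.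

The first single point keeps the basis set of the geometry's level and leaves the dispersion term off. What barrier and what reaction energy belong to it? This single point yields a 12.2 kcal/mol barrier at B3LYP/def2-SVP//B3LYP-D3(BJ)/def2-SVP in the gas phase, in electronic energy, above the complex of the two partners. Beside it stands a -83.0 kcal/mol reaction energy at B3LYP/def2-SVP//B3LYP-D3(BJ)/def2-SVP in the gas phase, in electronic energy, between the minima at the two ends of the path. At B3LYP-D3(BJ)/def2-SVP, in electronic energy, the D3(BJ) dispersion term moves the barrier, counted from the complex of the two partners, by 1.0 kcal/mol: the two values count as about the same.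

The next level keeps the dispersion term and changes the basis set. Here the step has a 12.3 kcal/mol barrier at B3LYP-D3(BJ)/6-31G(d)//B3LYP-D3(BJ)/def2-SVP in the gas phase, in electronic energy, above the complex of the two partners. Its companion value is a -86.6 kcal/mol reaction energy at B3LYP-D3(BJ)/6-31G(d)//B3LYP-D3(BJ)/def2-SVP in the gas phase, in electronic energy, between the minima at the two ends of the path. In electronic energy in the gas phase, the change from B3LYP-D3(BJ)/def2-SVP to B3LYP-D3(BJ)/6-31G(d)//B3LYP-D3(BJ)/def2-SVP moves the barrier, counted from the complex of the two partners, by 0.9 kcal/mol: the two values count as about the same.

One level remains, with that basis set and the dispersion term left off. The single point there comes out as an 11.2 kcal/mol barrier at B3LYP/6-31G(d)//B3LYP-D3(BJ)/def2-SVP in the gas phase, in electronic energy, above the complex of the two partners. For the ends of the path it has a -85.9 kcal/mol reaction energy at B3LYP/6-31G(d)//B3LYP-D3(BJ)/def2-SVP in the gas phase, in electronic energy, between the minima at the two ends of the path. In electronic energy in the gas phase, the change from B3LYP-D3(BJ)/def2-SVP to B3LYP/6-31G(d)//B3LYP-D3(BJ)/def2-SVP lowers the barrier, counted from the complex of the two partners, by 2.0 kcal/mol.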